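Consider the step `C[C:8](/[CH:2]=[CH:9]/c1ccccc1Cl)=[N+:5]=[N-:6]>>C[C:8]1=[CH:2][C@H:9](c2ccccc2Cl)[N:6]=[N:5]1`. C8 bears a methyl group and also the chain of two nitrogens, with N5 bound to C8, the formal positive charge on N5 and the formal negative charge on the terminal N6. The other neighbour of C8, C2, carries one hydrogen and is joined by a double bond to C9, and C9 bears a phenyl ring with a chlorine on the ring carbon next to the point of attachment. N6 and C9 are thus the two ends of a chain of five atoms: N6, N5, C8, C2, C9. In the drawing of the product, C9-N6 forms, C2-C8 rises to a double bond and C9-C2 and C8-N5 each drop to a single bond. The product holds a five-membered ring, and the chlorinated phenyl ring stands on its one saturated carbon. As drawn, from left to right, this step is a 1,5-electrocyclisation of a vinyldiazo compound to a 3H-pyrazole.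

What, then, is the barrier of this closure? One saddle point can be quoted as several numbers, all correct, so the question has parts. What does the level of theory do to the number when the structures stay the same? What does a continuum solvent do to it? And where does the step end?

An answer needs a convention: unless something else is named, an energy here is an electronic energy at ωB97M-V/def2-TZVP on geometries from B3LYP-D3(BJ)/def2-SVP in the gas phase and a barrier is counted from the minimum at the reactant end of the path. In the calculation, the closure of the ring faces a 22.0 kcal/mol barrier above the minimum at the reactant end of the path, in electronic energy at ωB97M-V/def2-TZVP//B3LYP-D3(BJ)/def2-SVP in the gas phase.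

The same structures can be carried to other levels. One set of structures, the saddle point and the minima on both sides as optimised at B3LYP-D3(BJ)/def2-SVP, gives a barrier in electronic energy above the minimum at the reactant end of the path in the gas phase of 21.7 kcal/mol at B3LYP-D3(BJ)/def2-SVP, 21.2 kcal/mol at B3LYP-D3(BJ)/def2-TZVP, 21.9 kcal/mol at PBE0-D3(BJ)/def2-SVP, 21.0 kcal/mol at PBE0-D3(BJ)/def2-TZVP and 22.0 kcal/mol at ωB97M-V/def2-TZVP. Three of these values can be set directly against the level of the geometries themselves. On the first comparison, going from B3LYP-D3(BJ)/def2-SVP to B3LYP-D3(BJ)/def2-TZVP//B3LYP-D3(BJ)/def2-SVP, in electronic energy in the gas phase, moves the barrier, counted from the minimum at the reactant end of the path, by 0.5 kcal/mol: the two values count as about the same. On the second, going from B3LYP-D3(BJ)/def2-SVP to PBE0-D3(BJ)/def2-SVP//B3LYP-D3(BJ)/def2-SVP, in electronic energy in the gas phase, moves the barrier, counted from the minimum at the reactant end of the path, by 0.2 kcal/mol: the two values count as about the same. On the third, going from B3LYP-D3(BJ)/def2-SVP to PBE0-D3(BJ)/def2-TZVP//B3LYP-D3(BJ)/def2-SVP, in electronic energy in the gas phase, moves the barrier, counted from the minimum at the reactant end of the path, by 0.7 kcal/mol: the two values count as about the same.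

The medium comes last, with two continuum models for each of two solvents. For acetonitrile, the barrier, counted from the minimum at the reactant end of the path, moves by 0.2 kcal/mol on the way from the gas phase into a conductor-like polarizable continuum model of acetonitrile, at B3LYP-D3(BJ)/def2-SVP, in electronic energy: the two values count as about the same. With the second model of that solvent, the barrier, counted from the minimum at the reactant end of the path, moves by 0.5 kcal/mol on the way from the gas phase into the SMD (solvation model based on density) continuum model of acetonitrile, at B3LYP-D3(BJ)/def2-SVP, in electronic energy: the two values count as about the same. Turning to toluene, the barrier, counted from the minimum at the reactant end of the path, moves by 0.0 kcal/mol on the way from the gas phase into a conductor-like polarizable continuum model of toluene, at B3LYP-D3(BJ)/def2-SVP, in electronic energy: the two values count as about the same. With the second model of toluene, the barrier, counted from the minimum at the reactant end of the path, moves by 0.2 kcal/mol on the way from the gas phase into the SMD (solvation model based on density) continuum model of toluene, at B3LYP-D3(BJ)/def2-SVP, in electronic energy: the two values count as about the same.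

Where does the closure lead? The step has a reaction energy that comes to -4.2 kcal/mol between the minima at the two ends of the path, in electronic energy at B3LYP-D3(BJ)/def2-SVP in the gas phase. The step has a reaction energy that comes to -14.4 kcal/mol between the minima at the two ends of the path, in electronic energy at ωB97M-V/def2-TZVP//B3LYP-D3(BJ)/def2-SVP in the gas phase.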